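Notes to self on the ring closure of `C[C:4](C)=[CH:7][CH:6]=[C:3]=[N:9]N` to `C[C:4]1(C)[N+:9](N)=[C-:3][CH:6]=[CH:7]1`. Start with what sits where. C4 is the carbon at one end of the chain; it carries two methyl groups and is double-bonded to C7. C7 and C6 each carry one hydrogen and are joined by a single bond as drawn. C6 is double-bonded to C3, and C3, which has no hydrogen, is double-bonded to N9, so C6, C3 and N9 form a cumulated unit. N9 carries an amino group.

In the product C4 is bonded to N9, so C4-N9 forms and a ring closes. C4 keeps both methyl groups and N9 keeps its amino group. As drawn, C4-C7 drops to a single bond, C7-C6 rises to a double bond, and C6-C3 drops to a single bond. N9 ends with a formal positive charge and C3 with a formal negative charge, while the starting chain has no formal charges. At the saddle point the reacting atoms C4, C7, C6, C3 and N9 form a ring of five atoms.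

Questions to carry along: how high is the climb to that saddle point, where does the charged ring lie against the open chain, and how much do both numbers move when the level changes?

Convention for everything below: the level is B3LYP-D3(BJ)/def2-SVP in the gas phase and the energies are given in electronic energy, unless something else is named; a barrier is counted from the minimum at the reactant end of the path. For the geometry's own level the calculation gives a barrier of 36.9 kcal/mol in electronic energy above the minimum at the reactant end of the path at B3LYP-D3(BJ)/def2-SVP in the gas phase. For the ring against the chain it gives a reaction energy of 11.6 kcal/mol in electronic energy between the minima at the two ends of the path at B3LYP-D3(BJ)/def2-SVP in the gas phase.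

The other levels are single points on the same set of optimised structures. Leaving out the dispersion term, the calculation gives a barrier of 39.2 kcal/mol in electronic energy above the minimum at the reactant end of the path at B3LYP/def2-SVP//B3LYP-D3(BJ)/def2-SVP in the gas phase. Seen from the other side, at B3LYP-D3(BJ)/def2-SVP, in electronic energy, the D3(BJ) dispersion term lowers the barrier, counted from the minimum at the reactant end of the path, by 2.3 kcal/mol. The reaction energy there comes out as a reaction energy of 14.0 kcal/mol in electronic energy between the minima at the two ends of the path at B3LYP/def2-SVP//B3LYP-D3(BJ)/def2-SVP in the gas phase.

Next level: the calculation gives a barrier of 42.3 kcal/mol in electronic energy above the minimum at the reactant end of the path at M06-2X/def2-TZVP//B3LYP-D3(BJ)/def2-SVP in the gas phase. As a shift, set against B3LYP-D3(BJ)/def2-SVP, M06-2X/def2-TZVP//B3LYP-D3(BJ)/def2-SVP raises the barrier, counted from the minimum at the reactant end of the path, by 5.4 kcal/mol, both in electronic energy in the gas phase. Alongside stands a reaction energy of 9.3 kcal/mol in electronic energy between the minima at the two ends of the path at M06-2X/def2-TZVP//B3LYP-D3(BJ)/def2-SVP in the gas phase.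

Remaining level: the calculation gives a barrier of 39.5 kcal/mol in electronic energy above the minimum at the reactant end of the path at ωB97M-V/def2-TZVP//B3LYP-D3(BJ)/def2-SVP in the gas phase. As a shift, set against B3LYP-D3(BJ)/def2-SVP, ωB97M-V/def2-TZVP//B3LYP-D3(BJ)/def2-SVP raises the barrier, counted from the minimum at the reactant end of the path, by 2.6 kcal/mol, both in electronic energy in the gas phase. For the two ends of the path the calculation gives a reaction energy of 5.3 kcal/mol in electronic energy between the minima at the two ends of the path at ωB97M-V/def2-TZVP//B3LYP-D3(BJ)/def2-SVP in the gas phase.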